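Two small molecules meet here, an enal and a six-membered cyclic enol ether: `[CH2:2]=[CH:8][CH:5]=[O:7].C1CO[CH:1]=[CH:3]C1>>C1CO[C@H:1]2[CH2:2][CH:8]=[CH:5][O:7][C@H:3]2C1`. Partner A is `[CH2:2]=[CH:8][CH:5]=[O:7]`, which bears C2, C5, O7 and C8, and partner B is `[CH:3]1=[CH:1]OCCC1`, which bears C1 and C3. As drawn, the product is two six-membered rings sharing one carbon-carbon bond, each ring holding one oxygen. Two bonds form, C2-C1 and O7-C3. In the calculation, where the path begins, the two partners lie side by side in one complex.

In e, and in the order reactant end of the path, transition state, product end, the labelled atoms bear these IAO charges, at B3LYP-D3(BJ)/def2-SVP: C2 -0.21, -0.20, -0.26; C8 -0.19, -0.24, -0.24; C5 0.25, 0.15, 0.05; O7 -0.40, -0.45, -0.34; C1 0.06, 0.05, 0.08; C3 -0.24, -0.05, 0.08.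

C5 is the aldehyde carbon of partner A, double-bonded to O7 in the starting drawing and part of the new ring's enol ether in the product; the largest shift toward negative charge among the labelled atoms on the way to the transition state is C5's: 0.10 e. C3 is the alkene carbon of partner B that sits one atom away from the ring oxygen and that ends up bonded to O7; the largest shift toward positive charge among the labelled atoms on the way to the transition state is C3's: 0.19 e. For the enol ether ring counted whole, with its methylene groups and its oxygen, partner B as a whole bears a net charge of +0.23 e at the transition state: it has given up that much negative charge to the other partner.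

Bond by bond, the Wiberg order (IAO basis, at B3LYP-D3(BJ)/def2-SVP) at the reactant end of the path, the transition state, the product end: C2-C1 0.00, 0.51, 0.99; O7-C3 0.01, 0.31, 0.93; C8-C5 1.05, 1.39, 1.82; C2-C8 1.89, 1.36, 1.02; C5-O7 1.84, 1.50, 1.07; C1-C3 1.79, 1.35, 0.96.

C2 is the terminal methylene carbon of partner A, and C1 is the alkene carbon of partner B that carries the ring oxygen; O7 is the aldehyde oxygen. The computed saddle point is exo, with the reacting atoms in a ring of six, and of the bonds that form or break, C2-C1, which forms, has come furthest at the transition state, 51% of its change in bond order, and O7-C3, which forms, least, 32%.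

Added up over the changing bonds that end at one atom, the Wiberg orders at the reactant end of the path, at the transition state and at the product end come to: C5 (C8-C5 and C5-O7): 2.89, 2.89, 2.89, the same within 0.10 at all three; C3 (O7-C3 and C1-C3): 1.80, 1.66, 1.89, lowest at the transition state.

For the joining of the enal and the enol ether, the computed energy profile shows a barrier of 29.4 kcal/mol in electronic energy above the separated molecules at ωB97M-V/def2-TZVP//B3LYP-D3(BJ)/def2-SVP in the gas phase.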